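How much does the barrier of this reaction depend on the level of theory?

Begin with the groups on the reacting atoms in `C[C:7](=[CH2:3])/[CH:2]=[CH:4]/c1ccccc1.N#C[C:6]#[CH:9]>>C[C:7]1=[CH:2][C@@H:4](c2ccccc2)[CH:9]=[C:6](C#N)[CH2:3]1`. In the diene, C4 carries a phenyl group, C7 carries a methyl group, and C3 is a methylene end. In the alkyne, C6 carries the cyano group and C9 carries a hydrogen. The methylene end C3 meets the cyano-bearing C6, and the phenyl-bearing C4 meets C9, giving the new bonds C3-C6 and C4-C9. Inside the diene unit, C2-C4 drops to a single bond, C3-C7 drops to a single bond, and C7-C2 rises to a double bond, while in the alkyne C6-C9 drops from a triple to a double bond. The product ring, as drawn, has six atoms, with the phenyl group on C4 and the cyano group on C6. As drawn, from left to right, this step is a Diels-Alder reaction with an alkyne as the dienophile.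

The calculation located the saddle point and the minima on both sides at B3LYP-D3(BJ)/def2-SVP. At the saddle point, the reacting atoms form a ring of six atoms. The two other levels, ωB97X-D/6-311+G(d,p) and ωB97X-D/def2-TZVP, are single points on those structures. Two questions are open. What does going to each of these levels do to the barrier? And what barrier does each level give?

Unless something else is named, barriers are counted from the separated molecules and given in electronic energy, in the gas phase, at B3LYP-D3(BJ)/def2-SVP. Take the shifts now, with ωB97X-D/6-311+G(d,p) as the starting case. In electronic energy in the gas phase, the change from B3LYP-D3(BJ)/def2-SVP to ωB97X-D/6-311+G(d,p)//B3LYP-D3(BJ)/def2-SVP raises the barrier, counted from the separated molecules, by 4.6 kcal/mol. Keep the same structures and turn to the remaining level. In electronic energy in the gas phase, the change from B3LYP-D3(BJ)/def2-SVP to ωB97X-D/def2-TZVP//B3LYP-D3(BJ)/def2-SVP raises the barrier, counted from the separated molecules, by 5.8 kcal/mol.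

Turning to the barriers themselves, keeping the structures of the saddle point and of the minima on both sides as B3LYP-D3(BJ)/def2-SVP gave them, the barrier in electronic energy above the separated molecules in the gas phase is 14.0 kcal/mol at B3LYP-D3(BJ)/def2-SVP, 18.6 kcal/mol at ωB97X-D/6-311+G(d,p) and 19.8 kcal/mol at ωB97X-D/def2-TZVP.

Now the reaction energies, from the two reactants to the ring product. The calculation assigns this step a reaction energy of -63.5 kcal/mol in electronic energy between the separate, relaxed molecules of the two sides at B3LYP-D3(BJ)/def2-SVP in the gas phase. Beside it stands a reaction energy of -66.7 kcal/mol in electronic energy between the separate, relaxed molecules of the two sides at ωB97X-D/6-311+G(d,p)//B3LYP-D3(BJ)/def2-SVP in the gas phase. The third entry is a reaction energy of -65.5 kcal/mol in electronic energy between the separate, relaxed molecules of the two sides at ωB97X-D/def2-TZVP//B3LYP-D3(BJ)/def2-SVP in the gas phase.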